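The forecaster thought of the two unlike carbons of the ketene at a glance. I write the step down: `N#CC[C:8](CC#N)=[C:2]=O.C[C:6]#[CH:5]>>C[C:6]1=[CH:5][C:2](=O)[C:8]1(CC#N)CC#N`. The step drawn here, read from left to right, is a [2+2] cycloaddition of a ketene with an alkyne to a cyclobutenone. Partner A is `N#CC[C:8](=[C:2]=O)CC#N`, which bears C2 and C8, and partner B is `[CH:5]#[C:6]C`, which bears C5 and C6. I read the drawing. C2 is bonded to oxygen and to C8. C8 carries two cyanomethyl groups. C6 carries the methyl group, and C5 carries a hydrogen. Two bonds form, C8-C6 and C2-C5. C8-C2 drops to a single bond, and C5-C6 drops from a triple to a double bond. The product holds a ring of four atoms.

Now the forecast, step by step. The forecaster reasoned that C2 would be the electrophilic site. It reasoned that C8 would be the nucleophilic end of the cumulene. The forecaster thought the two cyano groups would leave C2 poorer in electrons. It expected that to help the contact at C2. The forecaster argued that the methyl group on C6 would push density onto C5. It concluded that C5 should pair with C2 and that C6 should close onto C8. The forecaster expected C2-C5 to be formed to a good degree at the transition state. It expected C8-C6 to be still long there, because that second bond should close only on the way down to the ring. The forecaster thought a stiff linear alkyne would make a reluctant partner. It expected the cyanomethyl groups and the methyl group to bring the barrier down from what an unsubstituted pair would need. The forecaster concluded that one bond partly formed and the other only starting should make the transition state central.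

From here I stay with the computed structures. I start with C8-C6. The optimised saddle point has a C8-C6 distance of 2.69 Å at the transition state. The forecast of 2.55 Å for C8-C6 came out 0.14 Å too short, which counts as a hit. I move on to the other new bond. The same saddle point has a C2-C5 distance of 1.63 Å. The forecast of 2.05 Å for C2-C5 came out 0.42 Å too long. For reference, the ring in the product has a C8-C6 distance of 1.54 Å at the product end of the path and a C2-C5 distance of 1.48 Å.

A saddle point needs a mode that crosses it. This one has a single imaginary frequency of 130i cm-1. C8-C6 makes up 71% of the stretching of the two forming bonds in the imaginary mode, and C2-C5 makes up 29% of the stretching of the two forming bonds in the imaginary mode.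

How far has each bond come? Charges are IAO charges and bond orders are Wiberg bond orders in the IAO basis, at B3LYP-D3(BJ)/def2-SVP. The forming bonds carry a bond order of 0.21 for C8-C6 at the transition state and a bond order of 0.70 for C2-C5. The two bonds already present carry a bond order of 1.38 for C8-C2 and a bond order of 2.16 for C5-C6. C8-C6 has made 21% of its change in bond order, and C2-C5 has made 66% of its change in bond order. On average the two forming bonds stand at 44% of their change in bond order. The blind forecast that the transition state would be central holds: this is a central transition state.

I check the charge between the partners. Partner A has taken up 0.33 e of charge at the transition state, and partner B has given up 0.33 e of charge at the transition state. I put the frontier orbitals beside that. The gap from the HOMO of partner B to the LUMO of partner A at B3LYP-D3(BJ)/def2-SVP, 5.1 eV, is smaller than the gap from the HOMO of partner A to the LUMO of partner B at B3LYP-D3(BJ)/def2-SVP, 8.7 eV.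

Energy comes next. What follows is electronic energy at ωB97M-V/def2-TZVP on geometries from B3LYP-D3(BJ)/def2-SVP in the gas phase wherever nothing else is named, with each barrier counted from the separated molecules. For the whole step the calculation gives a -47.8 kcal/mol reaction energy in electronic energy between the separate, relaxed molecules of the two sides at ωB97M-V/def2-TZVP//B3LYP-D3(BJ)/def2-SVP in the gas phase. I split the climb into the cost of bending the partners and what their contact pays back. The 37.3 kcal/mol of electronic energy to distort partner A, the 9.6 kcal/mol of electronic energy to distort partner B and the electronic interaction energy of -30.2 kcal/mol between them add up to the barrier of 16.7 kcal/mol in electronic energy above the separated molecules at B3LYP-D3(BJ)/def2-SVP in the gas phase. The electronic distortion energy of partner B at B3LYP-D3(BJ)/def2-SVP in the gas phase, 9.6 kcal/mol, is smaller than that of partner A, 37.3 kcal/mol. I surround the molecules with a continuum. Going from the gas phase to the SMD (solvation model based on density) continuum model of acetonitrile at B3LYP-D3(BJ)/def2-SVP, in electronic energy, lowers the barrier, counted from the separated molecules, by 2.3 kcal/mol. One question remains: how high is the barrier across the methods? With the saddle point and the minima on both sides kept as optimised at B3LYP-D3(BJ)/def2-SVP, the barrier in electronic energy above the separated molecules in the gas phase comes to 16.7 kcal/mol at B3LYP-D3(BJ)/def2-SVP, 19.2 kcal/mol at B3LYP-D3(BJ)/def2-TZVP, 21.4 kcal/mol at M06-2X/6-31G(d), 20.8 kcal/mol at ωB97X-D/def2-SVP and 23.7 kcal/mol at ωB97M-V/def2-TZVP. The blind forecast of 24.0 kcal/mol for the barrier in electronic energy above the separated molecules at ωB97M-V/def2-TZVP//B3LYP-D3(BJ)/def2-SVP in the gas phase came out 0.3 kcal/mol too high, which counts as a hit.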